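`COC[C@H:2](C(=O)OC)[CH2:3][O:1][C:9](C)=[O:7]>>COC[C:2](C(=O)OC)=[CH2:3].C[C:9](=[O:1])[OH:7]`

`CC[C@@H:2](C(=O)OC)[CH2:3][O:1][C:9](C)=[O:7]>>CC[C:2](C(=O)OC)=[CH2:3].C[C:9](=[O:1])[OH:7]`

One class holds both reactions shown: taken from left to right as drawn, either one is an ester pyrolysis (syn elimination of an acid from a carboxylic or carbonic ester).

The single change between the two structures is the group on C2: methoxymethyl in the methoxymethyl member, ethyl in the ethyl member. On the left-hand side, each reaction has one molecule, an acetate ester in which O1 links the acetyl carbon C9 to the methylene carbon C3. C3 is bonded to C2, and C2 carries H2 and a methyl ester group besides the changed group. On the right-hand side, each reaction has two molecules: acetic acid and an alkene with a methylene end at C3. The new bond on the right-hand side is H2-O7, and H2-C2 and C3-O1 are gone. C2-C3 rises to a double bond, O1-C9 rises to a double bond, and C9-O7 drops to a single bond. O1 is thus the linking ester oxygen on the left and the carbonyl oxygen of the acid on the right, while O7 is the carbonyl oxygen on the left and the hydroxyl oxygen on the right. On both sides, the changed group sits directly on C2, an atom whose bonds change. C2 is a stereocentre on the left and one end of the double bond on the right. The ether oxygen of the methoxymethyl group stands two bonds from C2, in the position of the terminal methyl carbon of the ethyl group.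

For both members the reaction energy is taken between the separate, relaxed molecules of the two sides, right-hand side less left-hand side; what is compared throughout is the electronic reaction energy in the gas phase; reactants and products keep the structures optimised at B3LYP-D3(BJ)/def2-SVP, at whichever level their energy is computed; lower means further towards the negative; at 1.0 kcal/mol or less apart, two reaction energies are too close to call.

For the reaction energy at B3LYP-D3(BJ)/def2-SVP the calculation returns 18.8 kcal/mol for the methoxymethyl member and 17.5 kcal/mol for the ethyl member, so that the ethyl member lies 1.3 kcal/mol lower.

Taken at B3LYP-D3(BJ)/def2-TZVP, the reaction energy is 12.7 kcal/mol in the methoxymethyl member's case and 10.6 kcal/mol in the ethyl member's; the difference comes to 2.1 kcal/mol, and the lower value belongs to the ethyl member.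

Subtracting the methoxymethyl member's reaction energy from the ethyl member's gives the energy of a formal exchange: the ethyl member's reaction forwards, the methoxymethyl member's backwards.

Between B3LYP-D3(BJ)/def2-SVP and B3LYP-D3(BJ)/def2-TZVP the shifts in reaction energy are -6.1 kcal/mol for the methoxymethyl member, -6.9 kcal/mol for the ethyl member; the difference between the two changes by 0.8 kcal/mol, from -1.3 kcal/mol to -2.1 kcal/mol.

Within the class (204 counted pairs from 220 reactions), this change of level shifts a reaction energy by 5.1 kcal/mol and the difference within a pair by 0.5 kcal/mol, median sizes; in eight pairs out of ten the difference changes by at most 0.9 kcal/mol; of 128 pairs with a lower member at B3LYP-D3(BJ)/def2-SVP, that member is still the lower at B3LYP-D3(BJ)/def2-TZVP in 114, the other one in none, and the call is too close in 14; this pair was itself counted for the class.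

For a pair of the class that was not counted, the difference at B3LYP-D3(BJ)/def2-SVP serves as the estimate at B3LYP-D3(BJ)/def2-TZVP, to within 0.9 kcal/mol eight times out of ten; in 114 of the 128 ranked pairs the lower member stays the same; one reaction energy alone shifts by 5.1 kcal/mol in the median, at least double the 0.5 kcal/mol of a difference; agreement between the two settings is counted; the accuracy of either level is a separate matter.

This pair: a change of 0.8 kcal/mol in the difference, within the 0.9 kcal/mol that covers eight pairs in ten; and the ethyl member keeps the lower reaction energy from B3LYP-D3(BJ)/def2-SVP to B3LYP-D3(BJ)/def2-TZVP.

How often such an estimate holds was counted on some computed cases of the class; for further cases it may hold less often.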